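Two bonds have to be made in `[N-:8]=[N+:6]=[O:7].COC(=O)C[C:9]#[C:5]C>>COC(=O)C[c:9]1[o:7][n:6][n:8][c:5]1C`: O7-C9 and N8-C5. The drawing shows neither side losing a bond outright. O7-N6 drops to a single bond, and C9-C5, the triple bond of the alkyne, ends up as a ring bond of the product.

As drawn, from left to right, this step is a 1,3-dipolar cycloaddition of nitrous oxide to an alkyne.

Where do the geometries come from? The saddle point and the minima on both sides were optimised at B3LYP-D3(BJ)/def2-SVP, and at the saddle point the reacting atoms form a ring of five atoms. Every other level here is a single point on those geometries.

How far does the barrier differ from level to level, and which way does each shift go? Energies are given in electronic energy at B3LYP-D3(BJ)/def2-SVP in the gas phase and a barrier is counted from the separated molecules, unless something else is named.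

Take a change of basis set within the first functional's family to begin with. In the calculation, going from B3LYP-D3(BJ)/def2-SVP to B3LYP-D3(BJ)/def2-TZVP//B3LYP-D3(BJ)/def2-SVP, in electronic energy in the gas phase, raises the barrier, counted from the separated molecules, by 3.2 kcal/mol.

A second functional comes with two basis sets. For the first of this pair, going from B3LYP-D3(BJ)/def2-SVP to M06-2X/6-31G(d)//B3LYP-D3(BJ)/def2-SVP, in electronic energy in the gas phase, raises the barrier, counted from the separated molecules, by 4.1 kcal/mol. For the other, going from B3LYP-D3(BJ)/def2-SVP to M06-2X/6-311+G(d,p)//B3LYP-D3(BJ)/def2-SVP, in electronic energy in the gas phase, raises the barrier, counted from the separated molecules, by 5.8 kcal/mol.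

A third functional also comes with two basis sets. Here going from B3LYP-D3(BJ)/def2-SVP to ωB97X-D/def2-SVP//B3LYP-D3(BJ)/def2-SVP, in electronic energy in the gas phase, raises the barrier, counted from the separated molecules, by 4.9 kcal/mol. Its partner level completes the list: going from B3LYP-D3(BJ)/def2-SVP to ωB97X-D/6-311+G(d,p)//B3LYP-D3(BJ)/def2-SVP, in electronic energy in the gas phase, raises the barrier, counted from the separated molecules, by 5.6 kcal/mol.

How high does the barrier stand at each level? The geometry's own level places the saddle point at a barrier of 23.2 kcal/mol above the separated molecules, in electronic energy at B3LYP-D3(BJ)/def2-SVP in the gas phase. The change of basis set brings a barrier of 26.4 kcal/mol above the separated molecules, in electronic energy at B3LYP-D3(BJ)/def2-TZVP//B3LYP-D3(BJ)/def2-SVP in the gas phase. The second pair of levels gives a barrier of 27.3 kcal/mol above the separated molecules, in electronic energy at M06-2X/6-31G(d)//B3LYP-D3(BJ)/def2-SVP in the gas phase and a barrier of 29.0 kcal/mol above the separated molecules, in electronic energy at M06-2X/6-311+G(d,p)//B3LYP-D3(BJ)/def2-SVP in the gas phase. The third pair gives a barrier of 28.1 kcal/mol above the separated molecules, in electronic energy at ωB97X-D/def2-SVP//B3LYP-D3(BJ)/def2-SVP in the gas phase and a barrier of 28.8 kcal/mol above the separated molecules, in electronic energy at ωB97X-D/6-311+G(d,p)//B3LYP-D3(BJ)/def2-SVP in the gas phase.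

What separates the two sides of the drawing at these levels? Taken in the same order, the geometry's own level yields a -45.1 kcal/mol reaction energy between the separate, relaxed molecules of the two sides, in electronic energy at B3LYP-D3(BJ)/def2-SVP in the gas phase. Its partner in basis set yields a -39.1 kcal/mol reaction energy between the separate, relaxed molecules of the two sides, in electronic energy at B3LYP-D3(BJ)/def2-TZVP//B3LYP-D3(BJ)/def2-SVP in the gas phase. The second pair has a -51.2 kcal/mol reaction energy between the separate, relaxed molecules of the two sides, in electronic energy at M06-2X/6-31G(d)//B3LYP-D3(BJ)/def2-SVP in the gas phase and a -44.8 kcal/mol reaction energy between the separate, relaxed molecules of the two sides, in electronic energy at M06-2X/6-311+G(d,p)//B3LYP-D3(BJ)/def2-SVP in the gas phase. The third pair has a -48.5 kcal/mol reaction energy between the separate, relaxed molecules of the two sides, in electronic energy at ωB97X-D/def2-SVP//B3LYP-D3(BJ)/def2-SVP in the gas phase and a -44.8 kcal/mol reaction energy between the separate, relaxed molecules of the two sides, in electronic energy at ωB97X-D/6-311+G(d,p)//B3LYP-D3(BJ)/def2-SVP in the gas phase.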